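The ring of atoms in which the bonds change has to be known at the outset, and the drawing shows where to look: `C=C[C:4]#[N+:3][O-:2].c1coc([CH:1]=[O:8])n1>>C=C[C:4]1=[N:3][O:2][C@@H:1](c2ncco2)[O:8]1`. At the saddle point the reacting atoms C4, N3, O2, C1 and O8 form a ring of five atoms. The new bonds are C4-O8 and O2-C1. O8-C1, drawn double on the left, drops to a single bond. C4-N3 is drawn triple on the left and double on the right. The vinyl group on C4 and the oxazole ring on C1 are drawn unchanged.

The step drawn here, read from left to right, is a 1,3-dipolar cycloaddition of a nitrile oxide to a carbonyl group.

A sceptic then asks where the geometries come from. The saddle point and the minima on both sides were optimised at B3LYP-D3(BJ)/def2-SVP, and every other level here is a single point on those geometries. So what has to be known is how far the number differs from level to level, and in which direction. One convention comes ahead of any energy: barriers are counted from the separated molecules; unless something else is named they are given in electronic energy, in the gas phase, at B3LYP-D3(BJ)/def2-SVP.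

What does the dispersion term contribute to this barrier? At B3LYP-D3(BJ)/def2-SVP, in electronic energy, the D3(BJ) dispersion term lowers the barrier, counted from the separated molecules, by 5.5 kcal/mol. What does a different functional on a different basis set do to it? In electronic energy in the gas phase, the change from B3LYP-D3(BJ)/def2-SVP to M06-2X/6-311+G(d,p)//B3LYP-D3(BJ)/def2-SVP raises the barrier, counted from the separated molecules, by 4.9 kcal/mol. Does the shift stay the same with another functional on that same basis set? In electronic energy in the gas phase, the change from B3LYP-D3(BJ)/def2-SVP to ωB97X-D/6-311+G(d,p)//B3LYP-D3(BJ)/def2-SVP raises the barrier, counted from the separated molecules, by 5.5 kcal/mol. And with a new basis set as well? In electronic energy in the gas phase, the change from B3LYP-D3(BJ)/def2-SVP to ωB97M-V/def2-TZVP//B3LYP-D3(BJ)/def2-SVP raises the barrier, counted from the separated molecules, by 2.6 kcal/mol.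

Those are shifts, and a sceptic also wants the barriers themselves. The starting point is a barrier in electronic energy above the separated molecules at B3LYP-D3(BJ)/def2-SVP in the gas phase that comes to 7.8 kcal/mol. The calculation also has a barrier in electronic energy above the separated molecules at B3LYP/def2-SVP//B3LYP-D3(BJ)/def2-SVP in the gas phase that comes to 13.3 kcal/mol. Next comes a barrier in electronic energy above the separated molecules at M06-2X/6-311+G(d,p)//B3LYP-D3(BJ)/def2-SVP in the gas phase that comes to 12.8 kcal/mol. Then there is a barrier in electronic energy above the separated molecules at ωB97X-D/6-311+G(d,p)//B3LYP-D3(BJ)/def2-SVP in the gas phase that comes to 13.3 kcal/mol. The list closes with a barrier in electronic energy above the separated molecules at ωB97M-V/def2-TZVP//B3LYP-D3(BJ)/def2-SVP in the gas phase that comes to 10.4 kcal/mol.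

What separates the two sides of the drawing once the step is over? The starting point here is a reaction energy of -30.8 kcal/mol in electronic energy between the separate, relaxed molecules of the two sides at B3LYP-D3(BJ)/def2-SVP in the gas phase. The calculation also has a reaction energy of -26.3 kcal/mol in electronic energy between the separate, relaxed molecules of the two sides at B3LYP/def2-SVP//B3LYP-D3(BJ)/def2-SVP in the gas phase. Next comes a reaction energy of -37.9 kcal/mol in electronic energy between the separate, relaxed molecules of the two sides at M06-2X/6-311+G(d,p)//B3LYP-D3(BJ)/def2-SVP in the gas phase. Then there is a reaction energy of -33.4 kcal/mol in electronic energy between the separate, relaxed molecules of the two sides at ωB97X-D/6-311+G(d,p)//B3LYP-D3(BJ)/def2-SVP in the gas phase. The list closes with a reaction energy of -39.7 kcal/mol in electronic energy between the separate, relaxed molecules of the two sides at ωB97M-V/def2-TZVP//B3LYP-D3(BJ)/def2-SVP in the gas phase.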